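Which bonds change in the step `[CH2:4]=[N+:1]=[N-:9].CO/[CH:3]=[CH:5]/[N+](=O)[O-]>>CO[C@H:3]1[CH2:4][N:1]=[N:9][C@@H:5]1[N+](=O)[O-]`, and how far does its barrier differ from one setting of the calculation to another?

The ring of atoms in which the bonds change has five members at the saddle point: C4, N1 and N9 from diazomethane, C3 and C5 from the alkene. In diazomethane, `[CH2:4]=[N+:1]=[N-:9]`, C4 is the methylene end, N1 is the central nitrogen with a formal positive charge, and N9 is the terminal nitrogen with a formal negative charge. The alkene, `CO/[CH:3]=[CH:5]/[N+](=O)[O-]`, holds C3 and C5 in its carbon-carbon double bond. C3 bears the methoxy group, C5 bears the nitro group, and the two groups stand trans across that double bond.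

Reading the labels across the arrow, each end of the diazo unit meets one end of the alkene: C4 meets C3, the carbon with the methoxy group, and N9 meets C5, the carbon with the nitro group. Two bonds form in the same step. C4-C3 is a new bond, and N9-C5 is a new bond. C4-N1 drops to a single bond, and C3-C5 drops to a single bond. N1-N9 is drawn double on both sides of the arrow.

The product, `CO[C@H:3]1[CH2:4][N:1]=[N:9][C@@H:5]1[N+](=O)[O-]`, is a five-membered ring of C3, C4, N1, N9 and C5. Its ring holds one nitrogen-nitrogen double bond, and C4 is now a methylene group between C3 and N1. The formal charges of the diazo unit are gone from the drawing, and the nitro group keeps its own. C3 and C5 are stereocentres as drawn, on neighbouring ring positions.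

The height of the barrier to this ring comes next. Each number in a solvent rests on single points at the gas-phase geometries, in electronic energy at B3LYP-D3(BJ)/def2-SVP, and is set against the gas phase; the barrier is counted from the complex of the two partners; up to 0.5 kcal/mol counts as about the same. For this step the calculation finds a barrier of 18.0 kcal/mol in the gas phase. C3 keeps its methoxy group and C5 keeps its nitro group through the step. For acetonitrile, the conductor-like model lowers the barrier by 2.9 kcal/mol; SMD lowers it by 3.1 kcal/mol. N1 and N9 stay bonded to each other through the step. For toluene, the conductor-like model lowers the barrier by 1.4 kcal/mol; SMD lowers it by 1.5 kcal/mol. In the conductor-like model the barrier comes out 1.5 kcal/mol lower in acetonitrile than in toluene. By charge is meant the IAO charge. The labelled atoms are C4, N1, N9, C3 and C5 as drawn: at them C4-C3 and N9-C5 form, C4-N1 and C3-C5 drop to single bonds, and N1-N9 stands drawn as a double bond on both sides. Signs aside, the labelled atoms bear 0.38 e less charge at the transition state than at the reactant end of the path. Of every 100 steps computed alike whose labelled atoms bear over 0.10 e less charge, signs aside, at the transition state, acetonitrile in the conductor-like model lowers the barrier in 31, leaves it about the same in 36 and raises it in 33: this step is one of the 31 with the lower barrier; in SMD acetonitrile lowers this step's barrier.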